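In `CC[C:2]#[N+:7][CH2-:3].COC(=O)C[N:4]=[CH2:8]>>CC[C:2]1=[N:7][CH2:3][N:4](CC(=O)OC)[CH2:8]1`, an ethyl group sits on C2, and C3 is a methylene end with the formal negative charge; N7, bonded to both, carries the formal positive charge. On the other molecule, N4 bears a methylene group carrying the methyl ester, and C8, double-bonded to N4, carries hydrogens alone. Partner A is `[CH2-:3][N+:7]#[C:2]CC`, which bears C2, C3 and N7, and partner B is `[CH2:8]=[N:4]CC(=O)OC`, which bears N4 and C8. As drawn, from left to right, this step is a 1,3-dipolar cycloaddition of a nitrile ylide to an imine.

Two bonds have to form, C2-C8 and C3-N4, while C2-N7 drops from a triple to a double bond and C8-N4 drops to a single bond. The product is a five-membered ring. Each new bond joins one end of partner A to one end of partner B: the ethyl-bearing carbon meets the methylene end C8, and the methylene end C3 meets the nitrogen that holds the ester side chain. By bond order is meant the Wiberg bond order in the IAO basis, by charge the IAO charge, at B3LYP-D3(BJ)/def2-SVP. Several matters stay open. How short are the two new bonds at the saddle point, and how much bond order do they carry there? What happens to C8-N4 and C3-N7 on the way? Which partner gives electrons? How high is the barrier, and where does the step end?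

At the saddle point the optimised structure has lengths of 2.23 Å for C2-C8 and 2.56 Å for C3-N4 at the transition state. The product structure has C2-C8 at 1.53 Å at the product end of the path and C3-N4 at 1.47 Å. Returning to the saddle point, the new bonds carry C2-C8 with a bond order of 0.31 at the transition state and C3-N4 with a bond order of 0.19. C2-C8 has covered 31% of the way to its product bond order, and C3-N4 has covered 19% of the way to its product bond order. The two forming bonds have made 25% of their change in bond order on average, with a synchronicity of 0.76 at the transition state. The bonds present from the start take part as well: the saddle point holds C8-N4 with a bond order of 1.67 at the transition state and C3-N7 with a bond order of 1.52. The transition state is early.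

As for the direction of charge, partner A has given up 0.19 e of charge at the transition state, and partner B has taken up 0.19 e of charge at the transition state. Among the frontier orbitals, the gap from the HOMO of partner B to the LUMO of partner A at B3LYP-D3(BJ)/def2-SVP, 7.0 eV, is larger than the gap from the HOMO of partner A to the LUMO of partner B at B3LYP-D3(BJ)/def2-SVP, 4.7 eV.

Now the height of the climb. Unless something else is named, an energy here is an electronic energy at ωB97M-V/def2-TZVP on geometries from B3LYP-D3(BJ)/def2-SVP in the gas phase and a barrier is counted from the complex of the two partners. On the geometries optimised at B3LYP-D3(BJ)/def2-SVP, the saddle point's and those of the minima on both sides, the barrier in electronic energy above the complex of the two partners in the gas phase comes to 6.9 kcal/mol at B3LYP-D3(BJ)/def2-SVP, 7.1 kcal/mol at B3LYP-D3(BJ)/def2-TZVP, 7.8 kcal/mol at M06-2X/6-311+G(d,p), 6.3 kcal/mol at M06-2X/6-31G(d) and 8.3 kcal/mol at ωB97M-V/def2-TZVP. The step closes with a reaction energy of -66.3 kcal/mol in electronic energy between the minima at the two ends of the path at ωB97M-V/def2-TZVP//B3LYP-D3(BJ)/def2-SVP in the gas phase.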